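What bonds change in `[H]/N=C(\C)[N:3](N)[O:2][CH3:7]>>[H]/N=C(\C)[N+:3](N)([O-:2])[CH3:7]`, and how high is the barrier of this step? In the reactant, N3 is a nitrogen with three single bonds: one to an amino group, one to the carbon of an imine unit and one to O2, and O2 carries the methyl carbon C7. The imine carbon also bears a second methyl group, and its doubly bonded nitrogen bears one hydrogen. A carbon-nitrogen bond forms and a carbon-oxygen bond breaks: this step and the other members of its class, steps that start from one molecule, taken from two public data sets and computed anew, share this pattern of bonds. In the steps of one class the same bonds change and the same ones share an atom; the members have at most 10 non-hydrogen atoms. The reactant is one open-chain molecule with seven non-hydrogen atoms and no formal charge on any of them. The three reacting atoms form the chain N3, O2, C7, in which O2 is the middle atom with a single bond to each side. C7 has three hydrogens, and its sole bond to a non-hydrogen atom is C7-O2. N3 and C7 share O2 as a neighbour, so the new bond joins two atoms that stand one atom apart in the reactant. C7-O2 breaks and C7-N3 forms in the same step, with one molecule supplying both ends. In the product, N3 bears four bonds, the methyl group C7 among them, and a formal positive charge. O2 now bears one bond and a formal negative charge. In this class one molecule passes through the saddle point; its barriers here are measured from the minimum at the reactant end of the path, at B3LYP-D3(BJ)/def2-SVP, on that level's own geometries and harmonic frequencies, the gas ideal at 1 atm, 298.15 K. From electronic to Gibbs free energy a barrier adds three changes: zero-point energy, thermal enthalpy, and entropy times minus the temperature. In electronic energy the barrier is 76.5 kcal/mol, in free energy 74.5 kcal/mol: this step's correction comes to -2.0 kcal/mol. The class is counted over 111 steps: their median correction is -1.6 kcal/mol, and four in five of them fall between -2.4 kcal/mol and -0.5 kcal/mol; the step told here lies inside that range. An estimate for a further step of the class: its electronic barrier with 1.6 kcal/mol taken off, give or take 1.1 kcal/mol; at least four counted steps in five bear that out. Here: 76.5 kcal/mol less 1.6 kcal/mol leaves 74.9 kcal/mol, against 74.5 kcal/mol computed: 0.4 kcal/mol apart, inside the margin.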